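The bonds to be made in `CC/[CH:6]=[N+:2](/C)[CH2-:4].C1COC([C:7]#[CH:5])O1>>CC[C@@H:6]1[N:2](C)[CH2:4][C:7](C2OCCO2)=[CH:5]1` are C6-C5 and C4-C7. C6-N2 is drawn as a double bond on the left and drops to a single bond on the right. C5-C7 is a triple bond in the alkyne and a double bond in the product. On the left, N2 carries the positive formal charge and C4 the negative one. The ethyl group stands on C6, the methyl group on N2, and the ring with two oxygen atoms on C7. The new ring of the product holds five atoms: N2, C4, C7, C5 and C6.

As drawn, from left to right, this step is a 1,3-dipolar cycloaddition of an azomethine ylide to an alkyne.

How high is the barrier of this step, and does it stay one number when the kind of energy, the level or the medium changes? Unless something else is named, barriers are counted from the complex of the two partners and given in electronic energy, in the gas phase, at ωB97M-V/def2-TZVP//B3LYP-D3(BJ)/def2-SVP. For this saddle point the calculation gives a barrier of 2.8 kcal/mol at ωB97M-V/def2-TZVP//B3LYP-D3(BJ)/def2-SVP in the gas phase, in electronic energy, above the complex of the two partners.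

What becomes of that number as other kinds of energy replace the bare electronic one? Zero-point energy is the next term to bring in, and with it the step has a barrier of 3.3 kcal/mol at ωB97M-V/def2-TZVP//B3LYP-D3(BJ)/def2-SVP in the gas phase, in electronic energy with zero-point energy, above the complex of the two partners. Enthalpy comes next, and here the step shows a barrier of 2.4 kcal/mol at ωB97M-V/def2-TZVP//B3LYP-D3(BJ)/def2-SVP in the gas phase, in enthalpy, above the complex of the two partners. Free energy brings a barrier of 5.1 kcal/mol at ωB97M-V/def2-TZVP//B3LYP-D3(BJ)/def2-SVP in the gas phase, in free energy (harmonic, 1 atm), above the complex of the two partners. Another treatment of the low modes brings a barrier of 4.4 kcal/mol at ωB97M-V/def2-TZVP//B3LYP-D3(BJ)/def2-SVP in the gas phase, in free energy (low modes after Grimme, 1 atm), above the complex of the two partners.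

Which standard state belongs to these values? The standard state of a free energy names the fixed pressure or concentration to which every species is referred, and for dissolved species it is a concentration. Referred to a concentration, the saddle point shows a barrier of 5.1 kcal/mol at ωB97M-V/def2-TZVP//B3LYP-D3(BJ)/def2-SVP in the gas phase, in free energy (harmonic, 1 M), above the complex of the two partners. The final free energy of the series is a barrier of 4.4 kcal/mol at ωB97M-V/def2-TZVP//B3LYP-D3(BJ)/def2-SVP in the gas phase, in free energy (low modes after Grimme, 1 M), above the complex of the two partners.

What do other levels give on the same geometries? With the saddle point and the minima on both sides kept as optimised at B3LYP-D3(BJ)/def2-SVP, the barrier in electronic energy above the complex of the two partners in the gas phase comes to 2.1 kcal/mol at B3LYP-D3(BJ)/def2-SVP, 2.7 kcal/mol at B3LYP/6-31G(d), 1.4 kcal/mol at PBE0-D3(BJ)/def2-TZVP, 4.2 kcal/mol at ωB97X-D/def2-TZVP and 2.8 kcal/mol at ωB97M-V/def2-TZVP.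

How does each compare with the level of the geometries themselves? Take the three comparisons in turn. To begin, going from B3LYP-D3(BJ)/def2-SVP to B3LYP/6-31G(d)//B3LYP-D3(BJ)/def2-SVP, in electronic energy in the gas phase, moves the barrier, counted from the complex of the two partners, by 0.6 kcal/mol: the two values count as about the same. Next in the row, going from B3LYP-D3(BJ)/def2-SVP to PBE0-D3(BJ)/def2-TZVP//B3LYP-D3(BJ)/def2-SVP, in electronic energy in the gas phase, moves the barrier, counted from the complex of the two partners, by 0.7 kcal/mol: the two values count as about the same. For the third, going from B3LYP-D3(BJ)/def2-SVP to ωB97X-D/def2-TZVP//B3LYP-D3(BJ)/def2-SVP, in electronic energy in the gas phase, raises the barrier, counted from the complex of the two partners, by 2.1 kcal/mol.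

And what does a surrounding continuum do to the barrier? Two solvents remain, each in two models. For the first solvent, going from the gas phase to a conductor-like polarizable continuum model of acetonitrile at B3LYP-D3(BJ)/def2-SVP, in electronic energy, moves the barrier, counted from the complex of the two partners, by 0.3 kcal/mol: the two values count as about the same. In its second model, going from the gas phase to the SMD (solvation model based on density) continuum model of acetonitrile at B3LYP-D3(BJ)/def2-SVP, in electronic energy, moves the barrier, counted from the complex of the two partners, by 0.5 kcal/mol: the two values count as about the same. For the other solvent, going from the gas phase to a conductor-like polarizable continuum model of toluene at B3LYP-D3(BJ)/def2-SVP, in electronic energy, moves the barrier, counted from the complex of the two partners, by 0.2 kcal/mol: the two values count as about the same. In its second model, going from the gas phase to the SMD (solvation model based on density) continuum model of toluene at B3LYP-D3(BJ)/def2-SVP, in electronic energy, moves the barrier, counted from the complex of the two partners, by 0.2 kcal/mol: the two values count as about the same.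

Where does the step lead?

The path shows a reaction energy of -81.7 kcal/mol at B3LYP-D3(BJ)/def2-SVP in the gas phase, in electronic energy, between the minima at the two ends of the path.

The step has a reaction energy of -84.9 kcal/mol at ωB97M-V/def2-TZVP//B3LYP-D3(BJ)/def2-SVP in the gas phase, in electronic energy, between the minima at the two ends of the path.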